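`CCCC(C)(C)[C:8]#[CH:7].Cl[B:4](Cl)[Cl:5]`

Question: how high is the barrier of the step below at three levels of theory, and how far does the number shift from one level to another?

In the alkyne, the inner carbon C8 carries a quaternary carbon with two methyl groups and a propyl chain, while the terminal carbon C7 carries one hydrogen. In the partner, boron B4 carries three chlorine atoms, and Cl5 is one of them. The step as drawn is `CCCC(C)(C)[C:8]#[CH:7].Cl[B:4](Cl)[Cl:5]>>CCCC(C)(C)/[C:8](=[CH:7]/[Cl:5])[B:4](Cl)Cl`. As drawn, from left to right, this step is a haloboration of an alkyne, boron and the halogen adding to one side over four centres.

The two sides of the drawing fix the bond changes. C8-B4 forms, C7-Cl5 forms, and B4-Cl5 breaks. C8-C7 is drawn triple on the left and double on the right. In the product, C8 bears the boron with its two other chlorines, and C7 bears Cl5 and the hydrogen.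

The saddle point and the minima on both sides were optimised at B3LYP-D3(BJ)/def2-SVP, and each other level is a single point on those geometries. How high does the saddle point lie at the level of its own optimisation? What do the two single points give for it? Which way does each shift run, and by how much?

Unless something else is named, an energy here is an electronic energy at B3LYP-D3(BJ)/def2-SVP in the gas phase, and a barrier is counted from the separated molecules. For the step itself, the calculation finds a 12.9 kcal/mol barrier in electronic energy above the separated molecules at B3LYP-D3(BJ)/def2-SVP in the gas phase. The single point with another functional on the same basis set comes to a 9.9 kcal/mol barrier in electronic energy above the separated molecules at PBE0-D3(BJ)/def2-SVP//B3LYP-D3(BJ)/def2-SVP in the gas phase. The single point that changes both functional and basis set comes to a 17.8 kcal/mol barrier in electronic energy above the separated molecules at ωB97X-D/6-311+G(d,p)//B3LYP-D3(BJ)/def2-SVP in the gas phase.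

Now the energy between the two ends of the step, taken in the same sequence of levels. The optimised minima have a reaction energy of -19.2 kcal/mol in electronic energy between the separate, relaxed molecules of the two sides at B3LYP-D3(BJ)/def2-SVP in the gas phase. The first single point on these structures yields a reaction energy of -22.1 kcal/mol in electronic energy between the separate, relaxed molecules of the two sides at PBE0-D3(BJ)/def2-SVP//B3LYP-D3(BJ)/def2-SVP in the gas phase. The second single point yields a reaction energy of -16.5 kcal/mol in electronic energy between the separate, relaxed molecules of the two sides at ωB97X-D/6-311+G(d,p)//B3LYP-D3(BJ)/def2-SVP in the gas phase.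

That leaves the shifts of the barrier against the level of the optimisation. In electronic energy in the gas phase, the change from B3LYP-D3(BJ)/def2-SVP to PBE0-D3(BJ)/def2-SVP//B3LYP-D3(BJ)/def2-SVP lowers the barrier, counted from the separated molecules, by 3.0 kcal/mol. Then, in electronic energy in the gas phase, the change from B3LYP-D3(BJ)/def2-SVP to ωB97X-D/6-311+G(d,p)//B3LYP-D3(BJ)/def2-SVP raises the barrier, counted from the separated molecules, by 4.9 kcal/mol.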